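`C[C:2]1=[CH:6]CC[CH:8]=[CH:4]1.O=[N+]([O-])[C:7]#[C:9]C(F)(F)F>>C[C:2]1=[CH:4][C@@H:8]2CC[C@H:6]1[C:7]([N+](=O)[O-])=[C:9]2C(F)(F)F`

`N#C[C:2]1=[CH:6]CC[CH:8]=[CH:4]1.O=[N+]([O-])[C:7]#[C:9]C(F)(F)F>>N#C[C:2]1=[CH:4][C@H:8]2CC[C@@H:6]1[C:7]([N+](=O)[O-])=[C:9]2C(F)(F)F`

One class holds both reactions shown: taken from left to right as drawn, either one is a Diels-Alder reaction with an alkyne as the dienophile.

The single change between the two structures is the group on C2: a methyl group in the methyl member, a cyano group in the cyano member. On the left-hand side of each reaction stand two molecules. One is a six-membered carbon ring with the double bonds C6-C2 and C4-C8, joined through the single bond C2-C4, and with two methylene groups linking C6 and C8 on the other side of the ring. The other is an alkyne with the triple bond C7-C9, carrying a nitro group on C7 and a trifluoromethyl group on C9. On the right-hand side of each reaction stands one bicyclic molecule. The new bonds C6-C7 and C8-C9 form, and they make C6 and C8 the bridgeheads, linked by three two-carbon bridges: C2 with C4, C7 with C9, and the two methylene groups. C6-C2 drops to a single bond, C4-C8 drops to a single bond, C2-C4 rises to a double bond, and the triple bond C7-C9 becomes a double bond. The changed group stands on C2 on both sides. C2 is itself an atom whose bonds change: it is double-bonded to C6 on the left-hand side and to C4 on the right-hand side. It takes part in neither new bond, and it stands next to C6, an end of C6-C7.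

A reaction energy is, for both members, the difference between the separate, relaxed molecules of the two sides, left-hand side subtracted from right-hand side; reactants and products keep the structures optimised at B3LYP-D3(BJ)/def2-SVP, where their harmonic frequencies are computed as well; reaction energies are ranked with their signs, the more negative being the lower, and not ranked at 1.0 kcal/mol or less apart; neither the level nor the medium changes: each number is a reaction energy at B3LYP-D3(BJ)/def2-SVP in the gas phase; each free energy is that of ideal gases at 1 atm and 298.15 K; where two molecules become one, the free motion of two is traded for vibration in one, and the entropy so lost puts the reaction energy in free energy above the electronic one.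

In electronic energy, -76.9 kcal/mol is computed as the reaction energy of the methyl member, -74.0 kcal/mol as that of the cyano member: the methyl member is lower in reaction energy by 2.9 kcal/mol.

The methyl member's reaction energy in free energy amounts to -56.9 kcal/mol, the cyano member's to -53.9 kcal/mol: the methyl member is lower in reaction energy by 3.0 kcal/mol.

Subtracting the methyl member's reaction energy from the cyano member's gives the energy of a formal exchange: the cyano member's reaction forwards, the methyl member's backwards.

The step from electronic energy to free energy changes the reaction energy of the methyl member by +20.0 kcal/mol and that of the cyano member by +20.1 kcal/mol; the difference was +2.9 kcal/mol and becomes +3.0 kcal/mol: a change of 0.1 kcal/mol.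

From 157 reactions of this class 112 pairs were formed and counted: signs aside, the median is 16.8 kcal/mol for a reaction energy's shift and 0.4 kcal/mol for a difference's change, and 0.7 kcal/mol bounds the change in eight pairs out of ten; a lower member can be named in electronic energy in 92 pairs: in free energy the same member is lower in 90, the other in none, and the call is too close in 2; the pairs counted for the class include this pair.

If a pair is a new one of this class, take the difference as it stands in electronic energy and use that value in free energy: eight pairs out of ten stay within 0.7 kcal/mol; of the 92 ranked pairs the ranking survives in 90; for a single reaction energy the median shift is 16.8 kcal/mol: at least twice a difference's 0.4 kcal/mol; the counts compare one setting with the other and give no verdict on the harmonic treatment.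

Held against that rule, this pair's difference changes by 0.1 kcal/mol, within the rule's 0.7 kcal/mol; in electronic energy as in free energy, the lower reaction energy belongs to the methyl member.

How often such an estimate holds was counted on some computed cases of the class; for further cases it may hold less often.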